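How high is the barrier for this ring to give up sulfur dioxide, and what does its transition state look like?

Let us begin with what the forecaster could see, and what it could not. It had the structures, the list of bonds that change, the level, the medium and the question. It had no number from the calculation. So look at the reactant the way it did. The reactant `C[C:2]1=[C:4](OC(C)C)[CH2:7][S:3](=O)(=O)[CH2:8]1` is a five-membered ring with a sulfur that carries two oxygens. S3 is joined to the methylene carbons C7 and C8, and these are joined in turn to C4 and C2, which share the ring's double bond. C4 carries the isopropoxy group and C2 carries a methyl group. The products are the diene `[CH2:8]=[C:2](C)[C:4](=[CH2:7])OC(C)C` and sulfur dioxide, `O=[S:3]=O`. C7-S3 and C8-S3 break. C7-C4 rises to a double bond, C2-C8 rises to a double bond, and C4-C2 drops to a single bond.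

The forecaster assumed that both carbon-sulfur bonds would break in one motion. The forecaster reasoned that the energy gained from the diene and the sulfur dioxide would arrive only once both were nearly complete. The forecaster judged that the substituted diene would ease the barrier slightly. The forecaster concluded that these considerations fixed one figure for the barrier, and that the transition state should be central. The two ends of the ring were expected to differ. The forecaster reasoned that the oxygen on C4 would help a departing C7 (probably a mistake, since that oxygen donates through the double bond towards a departing C8 instead), while the methyl group on C2 should offer C8 only weak help. It expected both carbon-sulfur bonds to be clearly stretched, with C7-S3 the longer of the two.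

Now to what the calculation finds, one question at a time: the energy of the step, then the lengths, then the bond orders. Unless something else is named, an energy here is an electronic energy at ωB97X-D/def2-SVP on geometries from B3LYP-D3(BJ)/def2-SVP in the gas phase, and a barrier is counted from the minimum at the reactant end of the path. For the whole step the calculation has a reaction energy in electronic energy between the minima at the two ends of the path at ωB97X-D/def2-SVP//B3LYP-D3(BJ)/def2-SVP in the gas phase that comes to 5.5 kcal/mol. The path has a single stage.

Now the height of the climb, which several methods can be asked about on the same geometries. The barrier in electronic energy above the minimum at the reactant end of the path in the gas phase, always with the saddle point and the minima on both sides as optimised at B3LYP-D3(BJ)/def2-SVP, comes to 18.0 kcal/mol at B3LYP-D3(BJ)/def2-SVP, 20.3 kcal/mol at B3LYP-D3(BJ)/6-31G(d), 26.3 kcal/mol at M06-2X/6-311+G(d,p), 31.7 kcal/mol at ωB97M-V/def2-TZVP and 26.3 kcal/mol at ωB97X-D/def2-SVP. The blind forecast of 34.0 kcal/mol for the barrier in electronic energy above the minimum at the reactant end of the path at ωB97X-D/def2-SVP//B3LYP-D3(BJ)/def2-SVP in the gas phase was 7.7 kcal/mol too high.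

Let us look next at the two bonds that leave sulfur. The reactant end starts from a C7-S3 distance of 1.83 Å at the reactant end of the path and a C8-S3 distance of 1.83 Å. The stretched ring has a C7-S3 distance of 2.05 Å at the transition state. The forecast of 2.55 Å for C7-S3 was 0.50 Å too long. Its partner bond comes to a C8-S3 distance of 2.37 Å. The forecast of 2.35 Å for C8-S3 was 0.02 Å too short, which counts as a hit. Side by side, C8-S3 at the transition state, 2.37 Å, is longer than C7-S3, 2.05 Å. The forecast that C7-S3 would be the longer of the two does not hold. This saddle point carries a single imaginary frequency of 285i cm-1. Of the stretching of the two breaking bonds in the imaginary mode, C8-S3 makes up 73%.

Distances tell only part of the story, so let us follow the electrons as well. For that, note that bond orders are Wiberg bond orders in the IAO basis and charges are IAO charges, at B3LYP-D3(BJ)/def2-SVP. The two breaking bonds stand at a bond order of 0.53 for C7-S3 at the transition state and a bond order of 0.33 for C8-S3. Along the carbon chain the saddle point has a bond order of 1.18 for C7-C4, a bond order of 1.38 for C2-C8 and a bond order of 1.40 for C4-C2. Sulfur gives a pair of charges to compare: S3 with a charge of 1.93 e at the reactant end of the path, and S3 with a charge of 1.56 e at the transition state.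

That leaves the look of the transition state as a whole. Its two breaking bonds have a synchronicity of 0.74 at the transition state. C7-S3 has made 33% of its change in bond order at the transition state, and C8-S3 has made 57% of its change in bond order. C8-S3 is further along than C7-S3 at the transition state. The two breaking bonds have made 45% of their change in bond order on average at the transition state. The blind forecast that the transition state would be central holds: this is a central transition state.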